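Two bonds have to be made in `CO[C:4](=[CH2:6])/[CH:3]=[CH:8]/OC.N#C[C:1]#[CH:2]>>CO[C:4]1=[CH:3][C@H:8](OC)[CH:2]=[C:1](C#N)[CH2:6]1`: C6-C1 and C8-C2. C6 is the methylene end of the diene `[CH2:6]=[C:4](/[CH:3]=[CH:8]/OC)OC`, and C8 is its other end, bearing a methoxy group. In the alkyne `[CH:2]#[C:1]C#N`, C1 bears the cyano group and C2 bears a hydrogen. C4-C3 rises to a double bond. C6-C4 drops to a single bond, and so does C3-C8. C1-C2, a triple bond in the alkyne, is a double bond in `CO[C:4]1=[CH:3][C@H:8](OC)[CH:2]=[C:1](C#N)[CH2:6]1`. That product is a six-membered ring with methoxy groups on C4 and C8 and the cyano group on C1. The step drawn here, read from left to right, is a Diels-Alder reaction with an alkyne as the dienophile.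

At the saddle point the reacting atoms form a ring of six atoms. This saddle point and the minima on both sides were optimised at B3LYP-D3(BJ)/def2-SVP, and every other level in this account is a single point on those structures. How high is the barrier at each level? What does each change of level do to that number?

Unless something else is named, an energy here is an electronic energy at B3LYP-D3(BJ)/def2-SVP in the gas phase and a barrier is counted from the separated molecules. Two of the other levels share one basis set. For the first of these, the calculation gives this result: in electronic energy in the gas phase, the change from B3LYP-D3(BJ)/def2-SVP to B3LYP/6-31G(d)//B3LYP-D3(BJ)/def2-SVP raises the barrier, counted from the separated molecules, by 6.5 kcal/mol. For the second, in electronic energy in the gas phase, the change from B3LYP-D3(BJ)/def2-SVP to M06-2X/6-31G(d)//B3LYP-D3(BJ)/def2-SVP raises the barrier, counted from the separated molecules, by 2.7 kcal/mol. Three levels remain. With the first of them, in electronic energy in the gas phase, the change from B3LYP-D3(BJ)/def2-SVP to ωB97M-V/def2-TZVP//B3LYP-D3(BJ)/def2-SVP raises the barrier, counted from the separated molecules, by 5.7 kcal/mol. The last two share a functional. For one of this pair, in electronic energy in the gas phase, the change from B3LYP-D3(BJ)/def2-SVP to ωB97X-D/def2-SVP//B3LYP-D3(BJ)/def2-SVP raises the barrier, counted from the separated molecules, by 4.3 kcal/mol. For the other, in electronic energy in the gas phase, the change from B3LYP-D3(BJ)/def2-SVP to ωB97X-D/def2-TZVP//B3LYP-D3(BJ)/def2-SVP raises the barrier, counted from the separated molecules, by 6.5 kcal/mol.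

Now the barriers themselves. In the calculation, keeping the structures of the saddle point and of the minima on both sides as B3LYP-D3(BJ)/def2-SVP gave them, the barrier in electronic energy above the separated molecules in the gas phase is 15.3 kcal/mol at B3LYP-D3(BJ)/def2-SVP, 21.8 kcal/mol at B3LYP/6-31G(d), 18.0 kcal/mol at M06-2X/6-31G(d), 21.0 kcal/mol at ωB97M-V/def2-TZVP, 19.6 kcal/mol at ωB97X-D/def2-SVP and 21.8 kcal/mol at ωB97X-D/def2-TZVP.

How much energy lies between the two sides of the step? For the diene and the alkyne on one side and the ring on the other, the calculation arrives at a -60.2 kcal/mol reaction energy at B3LYP-D3(BJ)/def2-SVP in the gas phase, in electronic energy, between the separate, relaxed molecules of the two sides. Next come a -55.6 kcal/mol reaction energy at B3LYP/6-31G(d)//B3LYP-D3(BJ)/def2-SVP in the gas phase, in electronic energy, between the separate, relaxed molecules of the two sides and a -63.8 kcal/mol reaction energy at M06-2X/6-31G(d)//B3LYP-D3(BJ)/def2-SVP in the gas phase, in electronic energy, between the separate, relaxed molecules of the two sides. Then stand a -62.1 kcal/mol reaction energy at ωB97M-V/def2-TZVP//B3LYP-D3(BJ)/def2-SVP in the gas phase, in electronic energy, between the separate, relaxed molecules of the two sides and a -66.7 kcal/mol reaction energy at ωB97X-D/def2-SVP//B3LYP-D3(BJ)/def2-SVP in the gas phase, in electronic energy, between the separate, relaxed molecules of the two sides. The series closes with a -61.8 kcal/mol reaction energy at ωB97X-D/def2-TZVP//B3LYP-D3(BJ)/def2-SVP in the gas phase, in electronic energy, between the separate, relaxed molecules of the two sides.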